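`COC(=O)[CH:4]=[N+:1]=[N-:3].FC(F)(F)[C:2]#[CH:8]>>COC(=O)[C@H:4]1[N:1]=[N:3][C:2](C(F)(F)F)=[CH:8]1`

`c1ccc([CH:4]=[N+:1]=[N-:3])cc1.FC(F)(F)[C:2]#[CH:8]>>FC(F)(F)[C:2]1=[CH:8][C@@H:4](c2ccccc2)[N:1]=[N:3]1`

Each of the two reactions drawn here, read from left to right, is a 1,3-dipolar cycloaddition of a diazo compound to an alkyne.

What stays the same in the methoxycarbonyl member and the phenyl member is the alkyne, the diazo unit and the way the two are joined. The alkyne is a terminal one: C8 carries a hydrogen, and C2 carries a trifluoromethyl group. The diazo unit is a chain of three atoms, C4, N1 and N3, with a formal plus charge on N1 and a formal minus charge on N3. C4 carries one hydrogen. Two bonds form, C4-C8 and N3-C2, and they tie the ends of the chain to the two alkyne carbons. Nothing breaks outright as drawn. C4-N1 drops to a single bond, and C8-C2 drops to a double bond.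

The one group that is changed sits on C4. In the methoxycarbonyl member it is a methyl ester, joined to C4 through its carbonyl carbon. In the phenyl member it is a benzene ring, joined to C4 through a ring carbon. C4 gains a bond in the reaction, so the changed group stands directly on a reacting atom.

Each product is a neutral five-membered ring of C4, N1, N3, C2 and C8, with a double bond between the two nitrogens and another between C2 and C8. C4 has four single bonds: to N1, to C8, to its hydrogen and to the changed group. The trifluoromethyl group stays on C2, and C8 keeps its hydrogen.

No structure is optimised anew for either level: the geometries are those of B3LYP-D3(BJ)/def2-SVP; the zero of both barriers is the separated molecules; the numbers compared are electronic energies in the gas phase; a gap is called only where it is larger than 1.0 kcal/mol.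

The barriers at B3LYP-D3(BJ)/def2-SVP are 11.7 kcal/mol for the methoxycarbonyl member and 8.4 kcal/mol for the phenyl member, a gap of 3.3 kcal/mol with the phenyl member as the lower.

At B3LYP-D3(BJ)/def2-TZVP the barrier is 14.2 kcal/mol for the methoxycarbonyl member and 10.4 kcal/mol for the phenyl member; the gap is 3.8 kcal/mol, and the lower barrier is the phenyl member's.

The barriers move by +2.5 kcal/mol for the methoxycarbonyl member and by +2.0 kcal/mol for the phenyl member between B3LYP-D3(BJ)/def2-SVP and B3LYP-D3(BJ)/def2-TZVP; the gap between the two, counted as the phenyl member's barrier less the methoxycarbonyl member's, changes from -3.3 kcal/mol to -3.8 kcal/mol, by 0.5 kcal/mol.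

For the 327 pairs counted in this class, which 313 reactions make up, a gap moves by 0.4 kcal/mol in the median where a barrier moves by 2.4 kcal/mol (sizes alone), and by 1.0 kcal/mol or less in eight pairs of ten; 226 of the pairs have a gap that is called at B3LYP-D3(BJ)/def2-SVP: at B3LYP-D3(BJ)/def2-TZVP the order is kept in 201 of these, turned round in 1 and too close to call in 24; this pair is among those counted.

Where a further pair of the class comes in, the estimate of the gap at B3LYP-D3(BJ)/def2-TZVP is the gap at B3LYP-D3(BJ)/def2-SVP, to within 1.0 kcal/mol in eight cases of ten; a barrier by itself moves by 2.4 kcal/mol in the median, at least twice as far as a gap (0.4 kcal/mol); the 1.0 kcal/mol comes from the spread of the gaps' moves and holds nothing of the error of either level.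

The gap of this pair moves by 0.5 kcal/mol, which lies within the 1.0 kcal/mol of eight in ten; the phenyl member has the lower barrier at B3LYP-D3(BJ)/def2-SVP and at B3LYP-D3(BJ)/def2-TZVP alike: the order holds.

How often such an estimate holds was counted on some computed cases of the class; for further cases it may hold less often.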